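Two bonds have to be made in `[N-:7]=[N+:2]=[O:6].C[C:8]#[C:5]c1ccccc1F>>C[c:8]1[o:6][n:2][n:7][c:5]1-c1ccccc1F`, and none has to be broken: O6-C8 forms between the oxygen end of nitrous oxide and the methyl-bearing alkyne carbon, and N7-C5 forms between the nitrogen end and the aryl-bearing alkyne carbon. Nitrous oxide is a chain of three atoms, N7, N2 and O6, drawn with two double bonds, a formal positive charge on the central N2 and a formal negative charge on the terminal N7; O6 carries no formal charge. The other molecule is an internal alkyne, with C8 and C5 joined by a triple bond. C8 carries a methyl group. C5 is joined directly to a benzene ring, and that ring has a fluorine atom on the carbon next to its point of attachment, in the ortho position. O6-N2 drops to a single bond, and C8-C5 goes from a triple bond to a double bond. The product holds a new five-membered ring, in which C8 now bears O6 and C5 now bears N7.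

Of this reaction's class 39 reactions are computed by us and summarised on a card (the numbers of one class's reactions, counted together); each is, as drawn, a 1,3-dipolar cycloaddition of nitrous oxide to an alkyne; these reactions all pair nitrous oxide with a disubstituted alkyne. Measured from the separated molecules, every barrier here is an electronic energy at ωB97M-V/def2-TZVP//B3LYP-D3(BJ)/def2-SVP in the gas phase. The card's median barrier is 29.0 kcal/mol, and eight of ten of its barriers lie between 27.3 kcal/mol and 30.2 kcal/mol. With each member left out in turn, the median of the others misses its barrier by 1.0 kcal/mol on the mean and comes within two kcal/mol for 95% of them. For this reaction the estimate, the median of the other members, is 28.9 kcal/mol. Computed for this reaction itself, the barrier is 30.2 kcal/mol. Among the card's barriers this one lies at the upper edge of the span that holds eight of ten, within 0.1 kcal/mol of that end. The estimate is 1.3 kcal/mol too low; this miss is larger than the card's mean error, 1.0 kcal/mol. At the saddle point, for O6-C8 the card's middle eight tenths run from 2.12 Å to 2.22 Å, the card's estimate is 2.18 Å, the calculated length 2.10 Å; for N7-C5 the card's middle eight tenths run from 1.98 Å to 2.07 Å, the card's estimate is 2.04 Å, the calculated length 2.07 Å.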